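`CN1[CH2:9][CH:4]=[C:8](C[Si](C)(C)C)[CH2:7]1`

Two methylene groups flank the ring nitrogen, which carries a methyl group, and these two carbons, C7 and C9, are the reacting atoms of the step `CN1[CH2:9][CH:4]=[C:8](C[Si](C)(C)C)[CH2:7]1>>Cn1[cH:9][cH:4][c:8](C[Si](C)(C)C)[cH:7]1.[H][H]`. The step drawn here, read from left to right, is a loss of dihydrogen from a five-membered ring (a 1,4-elimination across the ring). The reactant `CN1[CH2:9][CH:4]=[C:8](C[Si](C)(C)C)[CH2:7]1` is a neutral ring of four carbons and one nitrogen, with its one ring double bond between C4 and C8. A trimethylsilylmethyl group sits on C8, a methylene that links the ring to a silicon atom bearing three methyl groups, and C8 stands next to the reacting carbon C7. Next to the other reacting carbon, C9, stands C4, which carries one hydrogen and no other group. Each reacting carbon bears two hydrogens in the reactant, and the two that take part are H7 on C7 and H9 on C9. The product side holds two neutral molecules: `Cn1[cH:9][cH:4][c:8](C[Si](C)(C)C)[cH:7]1`, a pyrrole with its methyl group on nitrogen and its trimethylsilylmethyl group on C8, and dihydrogen, `[H][H]`. The new bond is H9-H7, which forms between the two departing hydrogens. C9-H9 breaks, and C7-H7 breaks. In the ring, C9-C4 rises to a double bond, C8-C7 rises to a double bond, and C4-C8 drops to a single bond. C7 and C9 each end with one hydrogen. In this class one molecule becomes two; the geometries, the harmonic frequencies and the energies all come from one level, B3LYP-D3(BJ)/def2-SVP in the gas phase; the two reaction energies told here are taken between the separate, relaxed molecules of the two sides, as the product side's energy less the reactant side's; free energies are for ideal gases at 298.15 K, each species at 1 atm. The electronic reaction energy of this step, 6.4 kcal/mol, becomes -9.5 kcal/mol in free energy: the correction amounts to -15.9 kcal/mol. One molecule ends as two, so vibration has turned into free motion: the entropy term alone comes to -10.0 kcal/mol; the remaining -5.9 kcal/mol of the correction comes from zero-point energy and thermal enthalpy. Class aside, over 8,144 computed steps in which one molecule becomes two, none larger than 24 non-hydrogen atoms, around a median of -15.1 kcal/mol, four in five of the corrections lie from -17.1 kcal/mol to -13.3 kcal/mol; for a similar step of a class not counted here: take 15.1 kcal/mol off its electronic reaction energy; margin 2.0 kcal/mol. That margin comes from the steps counted, most of which lose a small molecule, and does not hold for every class: many steps that split a molecule take off about 18 kcal/mol. Set apart as this class, 210 counted steps show a median correction of -14.7 kcal/mol, with -15.8 kcal/mol to -14.0 kcal/mol for four in five; the step told here stands under that range. The finer rule puts the reaction energy in free energy of a further step of the class at its electronic reaction energy less 14.7 kcal/mol, margin 1.1 kcal/mol, that range's farthest reach from its median; the margins told here describe the correction's spread, not the reaction energy's accuracy. For this step the count of molecules alone leads to -8.7 kcal/mol, the calculation to -9.5 kcal/mol: a gap of 0.8 kcal/mol, inside the count's margin of 2.0 kcal/mol. By the class's rule the estimate is 6.4 kcal/mol less 14.7 kcal/mol, or -8.3 kcal/mol: a gap of 1.2 kcal/mol to the computed -9.5 kcal/mol, outside that rule's margin of 1.1 kcal/mol; the nearer estimate is the coarser one.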